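The question is how high the barrier of this step lies, how long the two forming bonds are at the transition state, and where along the path that transition state stands. The forecaster could see the structures, the bonds that change, the level and the medium, but it could see no number of the calculation. In this step, partner A is `[cH:6]1[cH:1][n:4][n:9][cH:10][n:3]1`, which bears C1, N3, N4, C6, N9 and C10, and partner B is `[CH2:2]=[CH:8]C(=O)c1ccco1`, which bears C2 and C8. Partner A is a six-membered ring with three nitrogens. Two bonds form, C1-C2 and C10-C8. In the product, C2 and C8 make a bridge between C1 and C10. C8 carries the ketone group with its furan ring, the C2-C8 double bond has become a single bond, and N4 and N9 are joined by a double bond.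

The forecaster reasoned that partner A would act as an electron-poor diene. It judged the alkene of partner B to be electron-poor too, and it expected only a mediocre match. The forecaster expected a real barrier from that match, higher than for an enol ether or an enamine. The forecaster reasoned that C10 would be the most electrophilic end of the diene because it stood between two nitrogens. It expected C8 to carry the partial negative character of the filled alkene orbital. It therefore expected C10-C8 to be the shorter forming bond and C1-C2 the longer one. The forecaster thought the difference would be moderate since both partners were acceptors. It expected both bonds to stay extended beyond their final lengths, and it pictured a central transition state.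

Now the calculation, beginning with the frontier orbitals. Partner A has the HOMO of partner A at -6.6 eV at B3LYP-D3(BJ)/def2-SVP and the LUMO of partner A at -2.3 eV at B3LYP-D3(BJ)/def2-SVP. Partner B has the HOMO of partner B at -6.8 eV at B3LYP-D3(BJ)/def2-SVP and the LUMO of partner B at -2.1 eV at B3LYP-D3(BJ)/def2-SVP. The gap from the HOMO of partner A to the LUMO of partner B at B3LYP-D3(BJ)/def2-SVP, 4.5 eV, and the gap from the HOMO of partner B to the LUMO of partner A at B3LYP-D3(BJ)/def2-SVP, 4.5 eV, are about the same.

The transition state has a single imaginary frequency of 498i cm-1, and the path has a single stage. The optimised structure has C10-C8 measuring 2.22 Å at the transition state. The forecast of 2.15 Å for C10-C8 is 0.07 Å shorter than the calculated value and counts as a hit. In the calculation the other forming bond stands as C1-C2 measuring 2.04 Å. The forecast of 2.45 Å for C1-C2 is 0.41 Å longer than the calculated value. The guess that C10-C8 would be the shorter forming bond does not hold. The product end of the path has C1-C2 measuring 1.56 Å at the product end of the path and C10-C8 measuring 1.57 Å. Of the stretching of the two forming bonds in the imaginary mode, C1-C2 makes up 65%.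

The bond orders are of Wiberg's kind, in the IAO basis and the charges are IAO charges, at B3LYP-D3(BJ)/def2-SVP. Between the partners, partner A has taken up 0.04 e of charge at the transition state, and partner B has given up 0.04 e of charge at the transition state. The ring of partner A shows N4-N9 with a bond order of 1.65 at the transition state, C6-N3 with a bond order of 1.62 and C1-N4 with a bond order of 1.20. The two new bonds appear as C1-C2 with a bond order of 0.46 and C10-C8 with a bond order of 0.34. C1-C2 has made 48% of its change in bond order, and C10-C8 has made 37% of its change in bond order. The two forming bonds have made 42% of their change in bond order on average, and the structure has a synchronicity of 0.87 at the transition state. The blind forecast that the transition state would be central holds: the transition state is central.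

That leaves the energies. Barriers are counted from the complex of the two partners; unless something else is named they are given in electronic energy, in the gas phase, at ωB97M-V/def2-TZVP//B3LYP-D3(BJ)/def2-SVP. The overall change comes out as a reaction energy of -14.0 kcal/mol in electronic energy between the minima at the two ends of the path at ωB97M-V/def2-TZVP//B3LYP-D3(BJ)/def2-SVP in the gas phase. For the climb to the saddle point, the calculation gives a barrier of 21.7 kcal/mol in electronic energy above the complex of the two partners at ωB97M-V/def2-TZVP//B3LYP-D3(BJ)/def2-SVP in the gas phase. The blind forecast of 27.0 kcal/mol for the barrier in electronic energy above the complex of the two partners at ωB97M-V/def2-TZVP//B3LYP-D3(BJ)/def2-SVP in the gas phase lies 5.3 kcal/mol over the calculated value.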